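Faced with `c1n(cc(n1)CN(C[C:4]#[CH:6])C(=O)C)-c1ncnc(c1)NC(NCC)=S.C(c1ccc(F)cc1)[N:3]=[N+:7]=[N-:2]>>N(CC)C(=S)Nc1ncnc(-n2cc(nc2)CN(C[c:4]2[cH:6][n:2][n:7][n:3]2Cc2ccc(cc2)F)C(C)=O)c1`, the forecaster thought the triple bond unactivated.

This is a cycloaddition of an azide to a terminal alkyne that gives the 1,5-triazole.

What do the drawn structures show? In the reactants C4 and C6 share the triple bond of the substrate. C6 bears the hydrogen, and C4 bears the methylene arm that runs to the amide nitrogen. In the fluorobenzyl azide, N3 carries the benzyl group, N7 stands in the middle and N2 is the terminal nitrogen. In the product C6-N2 and C4-N3 are new bonds of a triazole ring, and N7 sits between N2 and N3.

How high should the barrier be? The forecaster reasoned that a methylene group separates the amide nitrogen from the triple bond, leaving only a mild inductive pull. It expected the benzyl group to act much like a simple alkyl group. It thought the remote fluorine would do almost nothing. The cost was expected to come mainly from bending the azide and the alkyne. The forecaster assumed that no polar assistance would be available. The forecaster judged that the barrier should resemble that of a simple alkyl azide with propyne. It thought some contact between the large substrate and the benzyl ring would be lost at the compact transition state, and it expected this to add a little. The two substituted ends would stand next to each other, and the forecaster reasoned that this should add slightly more.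

What should the new bonds look like at the saddle point? The forecaster reasoned that C4-N3 between the two substituted centres would be the longer one, with the benzyl group pressing against the propargylic methylene. It expected the bond from N2 to the unsubstituted carbon C6 to be the shorter one.

How high is the barrier in the calculation? Values are gas-phase electronic energy, counted from the complex of the two partners. The source of energies and structures is a neural network potential, OrbMol v2. The potential imitates ωB97M-V with def2-TZVPD. A small network trained on similar steps at the potential's target DFT level corrected both geometries and energies. The calculation yields a barrier of 21.7 kcal/mol. The blind guess of 26.5 kcal/mol for the barrier proved 4.8 kcal/mol too high. The barrier is counted from one arrangement and conformer of the partners, and a lower one is not ruled out.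

What does the whole step release? The two sides differ by a -74.1 kcal/mol reaction energy, between the minima at either end.

How far have the bonds changed at the saddle point? GFN2-xTB gave charges and Wiberg bond orders. The new bonds appear as C6-N2 with a bond order of 0.29 in the transition structure and C4-N3 with a bond order of 0.23. Beside these stand C6-C4 with a bond order of 2.58, N3-N7 with a bond order of 1.48 and N7-N2 with a bond order of 2.04.

What are the distances? The product has a C6-N2 length of 1.36 Å at the product end of the path and a C4-N3 distance of 1.35 Å in the path's last minimum. The optimised saddle point shows C6-N2 measuring 2.10 Å. The guess of 2.05 Å for C6-N2 came out 0.05 Å too short.

The other new bond in that structure comes out as a C4-N3 distance of 2.18 Å at the saddle point. The guess of 2.20 Å for C4-N3 lay 0.02 Å too long.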